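Which groups sit on the reacting atoms? In `C[CH:9](C)[C:2](N)(ON)[OH:4]`, C2 is a saturated carbon with four single bonds: one to C9, one to an amino group, one to the oxygen of an aminooxy group, and one to the hydroxyl oxygen O4, which carries H4. C9 is the methine carbon of an isopropyl group: it bears two methyl groups and a hydrogen of its own, and its fourth bond goes to C2. No atom carries a formal charge, and no molecule of the step holds a ring as drawn.

What is the step as drawn? One molecule gives two: `C[CH:9](C)[C:2](N)(ON)[OH:4]>>NO[C:2](N)=[O:4].C[CH2:9]C`. A class means here the same pattern of bonds that form, break or change their order, between the same elements; its members are steps of two public data sets, computed anew.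

Which bonds change? H4-O4 breaks, C9-C2 breaks, and C9-H4 forms. C2-O4 rises to a double bond. H4 passes from O4 to C9, the carbon that parts from C2.

Which atoms take part? C9, C2, O4 and H4 are the reacting atoms, and at the saddle point they form a ring of four atoms. The amino group and the aminooxy group stay on C2, and the two methyl groups stay on C9: none of their bonds is among those that change.

What is new in the products? `NO[C:2](N)=[O:4]` has a carbonyl group at C2. `C[CH2:9]C` is propane, with the former H4 on C9 in the place of C2.

The geometries come from B3LYP-D3(BJ)/def2-SVP; the barriers, electronic energies in the gas phase, count from the minimum at the reactant end of the path.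

-0.9 kcal/mol: by so much this step's barrier moves from M06-2X/def2-TZVP, 76.0 kcal/mol, to ωB97M-V/def2-TZVP, 75.1 kcal/mol.

Eight of ten of the 194 steps of its class computed alike show a move between -1.2 kcal/mol and 0.0 kcal/mol, with a median of -0.3 kcal/mol: this step lies inside that span.

The class's median move, -0.3 kcal/mol, is small: what counts on a next step of this class computed alike is the allowance: the barrier at M06-2X/def2-TZVP with the median added came within 0.9 kcal/mol of the barrier at ωB97M-V/def2-TZVP in eight of ten or more of these steps.

On this step itself 76.0 kcal/mol with the median added gives 75.7 kcal/mol, 0.6 kcal/mol from the 75.1 kcal/mol at ωB97M-V/def2-TZVP: within that allowance; without the median added the miss is 0.9 kcal/mol; this step is itself among the 194 steps counted.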